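The forecaster could see the two structures, the bonds that change, the level and the medium; it could see no number of the calculation. What exactly is on the page? The step as drawn is `CO[C:4]1=[CH:7][CH:9]=[CH:6]CC1.C[C:5]#[C:8]C#N>>CO[C@@:4]12CC[C@@H:6]([CH:9]=[CH:7]1)[C:8](C#N)=[C:5]2C`.

As drawn, from left to right, this step is a Diels-Alder reaction with an alkyne as the dienophile.

Partner A is `CO[C:4]1=[CH:7][CH:9]=[CH:6]CC1`, which bears C4, C6, C7 and C9, and partner B is `C[C:5]#[C:8]C#N`, which bears C5 and C8.

Partner A carries the methoxy group on C4, and C4 and C6 are the two ends of its diene. Partner B carries a methyl group on C5 and a cyano group on C8. Two bonds form, C4-C5 and C6-C8. In the drawn product C7-C9 and C5-C8 are double bonds, while C4-C7 and C9-C6 are single bonds.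

What could be reasoned from this alone? The forecaster reasoned that the methoxy group would push electron density into partner A. It reasoned that the cyano group would pull density out of partner B. That match should lower the barrier relative to an unactivated pair. The forecaster argued that the polarization of both partners would pair C6 more naturally with the carbon beta to the cyano group, so this path should be the less favoured option. Its barrier should sit above that of the alternative. The forecaster thought an alkyne a less willing partner than a comparable alkene. It assumed little conformational penalty for a diene locked in a ring. The forecaster expected the loss of translational and rotational freedom in a bimolecular step to add an entropic cost to the free-energy barrier. The forecaster expected C4-C5 to lag because C4 would become a quaternary center next to a methyl-bearing carbon. The forecaster expected C6-C8 to be the shorter bond at the transition state. The forecaster concluded that the transition state would be central.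

What has to be settled before anything else? The number of stages on the path comes first. The path runs in one stage. The transition state on it carries a single imaginary frequency of 424i cm-1. Which atoms move in that mode? C4-C5 makes up 43% of the stretching of the two forming bonds in the imaginary mode, and C6-C8 makes up 57% of the stretching of the two forming bonds in the imaginary mode.

Then the distances, one bond at a time. The optimised structure has a C4-C5 distance of 2.34 Å at the transition state. The forecast of 2.35 Å for C4-C5 came out 0.01 Å too long, which counts as a hit. For the other forming bond the saddle point shows a C6-C8 distance of 2.22 Å. The forecast of 2.15 Å for C6-C8 came out 0.07 Å too short, which counts as a hit. How far is that from finished bonds? Beside those numbers stand a C4-C5 distance of 1.53 Å at the product end of the path and a C6-C8 distance of 1.53 Å.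

A distance is one measure; what do the bonds themselves report? Bond orders are Wiberg bond orders in the IAO basis and charges are IAO charges, at B3LYP-D3(BJ)/def2-SVP. The forming bonds appear as C4-C5 with a bond order of 0.26 at the transition state and C6-C8 with a bond order of 0.31. The calculation assigns the pair a synchronicity of 0.93 at the transition state. Within partner A the saddle point has C7-C9 with a bond order of 1.35 at the transition state, C4-C7 with a bond order of 1.42 and C9-C6 with a bond order of 1.49. Partner B contributes C5-C8 with a bond order of 2.27.

How far have the forming bonds come? C4-C5 has made 27% of its change in bond order, and C6-C8 has made 31% of its change in bond order. On average the two forming bonds stand at 29% of their change in bond order. The blind forecast that the transition state would be central does not hold: this is an early transition state.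

Does charge pass between the partners? Partner A has given up 0.19 e of charge at the transition state, and partner B has taken up 0.19 e of charge at the transition state. Where does it sit, atom by atom? C4 shows a charge of 0.20 e on C4 at the reactant end of the path and then a charge of 0.23 e on C4 at the transition state. C6 shows a charge of -0.15 e on C6 at the reactant end of the path and then a charge of -0.10 e on C6 at the transition state. C5 shows a charge of 0.06 e on C5 at the reactant end of the path and then a charge of -0.01 e on C5 at the transition state. C8 shows a charge of -0.10 e on C8 at the reactant end of the path and then a charge of -0.12 e on C8 at the transition state.

Only now do the energies come up, and any energy needs its convention stated: here the level is ωB97M-V/def2-TZVP//B3LYP-D3(BJ)/def2-SVP in the gas phase, energies are told in free energy (low modes after Grimme, 1 atm) and a barrier is measured from the separated molecules, save where something else is named. What separates the two sides of the step? The calculation gives a reaction energy of -29.6 kcal/mol in free energy (low modes after Grimme, 1 atm) between the separate, relaxed molecules of the two sides at ωB97M-V/def2-TZVP//B3LYP-D3(BJ)/def2-SVP in the gas phase.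

How high is the pass between them? The electronic height is the one to ask for next, a barrier that comes to 16.4 kcal/mol in electronic energy above the separated molecules at B3LYP-D3(BJ)/def2-SVP in the gas phase. What is that height made of? The 17.8 kcal/mol of electronic energy to distort partner A, the 17.4 kcal/mol of electronic energy to distort partner B and the electronic interaction energy of -18.8 kcal/mol between them add up to the barrier of 16.4 kcal/mol in electronic energy above the separated molecules at B3LYP-D3(BJ)/def2-SVP in the gas phase. And how do the partners compare? The electronic distortion energy of partner A at B3LYP-D3(BJ)/def2-SVP in the gas phase, 17.8 kcal/mol, and that of partner B, 17.4 kcal/mol, are about the same.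

One height remains to ask for. The step has a barrier that comes to 35.7 kcal/mol in free energy (low modes after Grimme, 1 atm) above the separated molecules at ωB97M-V/def2-TZVP//B3LYP-D3(BJ)/def2-SVP in the gas phase. The blind forecast of 26.0 kcal/mol for the barrier in free energy (low modes after Grimme, 1 atm) above the separated molecules at ωB97M-V/def2-TZVP//B3LYP-D3(BJ)/def2-SVP in the gas phase came out 9.7 kcal/mol too low.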